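Start at the reactant end of the path, with the two molecules as drawn and every bond still where the drawing has it: `Fc1ccccc1[C:8]#[N+:1][O-:6].C[C:5]#[CH:7]>>C[c:5]1[c:8](-c2ccccc2F)[n:1][o:6][cH:7]1`. As drawn, from left to right, this step is a 1,3-dipolar cycloaddition of a nitrile oxide to an alkyne.

On the left stands `[O-:6][N+:1]#[C:8]c1ccccc1F`. Its chain runs from the benzene ring, which carries a fluorine next to the point of attachment, through C8 to N1 and on to O6. C8 and N1 are drawn with a triple bond between them, N1 carries the formal plus charge and O6 the formal minus charge. The partner is `[CH:7]#[C:5]C`, three carbons long. C5 carries the methyl group, C7 is the end carbon with its hydrogen, and a triple bond joins C5 and C7.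

Now read across the arrow. C8 ends up bonded to C5 and O6 ends up bonded to C7, so two bonds form: C8-C5 and O6-C7. The atoms C8, N1, O6, C7 and C5 then make up the five-membered ring of `C[c:5]1[cH:7][o:6][n:1][c:8]1-c1ccccc1F`. The fluorinated ring stays on C8, the methyl group stays on C5, and the hydrogen stays on C7. The carbon with the methyl group therefore sits beside the carbon with the benzene ring, and the carbon with the hydrogen sits beside oxygen.

What follows is electronic energy at B3LYP-D3(BJ)/def2-SVP in the gas phase, with each barrier counted from the complex of the two partners, wherever nothing else is named. The bond orders are of Wiberg's kind, in the IAO basis.

Where do C8, C5, O6 and C7 stand near the start of the stretch in which the bonds change? The point at 1% of the stretch of the path in which the bonds change has an electronic energy at B3LYP-D3(BJ)/def2-SVP in the gas phase of 11.8 kcal/mol above the complex of the two partners, with 2.56 Å for C8-C5 (bond order 0.06), 2.49 Å for O6-C7 (0.06).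

Where does the transition state lie? The transition state comes at 25% of the stretch of the path in which the bonds change.

How far has the making of the new bonds come there? The two forming bonds have made 20% of their change in bond order at the transition state, on average: by that measure (under 40% early, over 60% late) it is early; where it lies on the way, in per cent of the stretch, is another measure.

How high is that transition state? The path has to cross a barrier that comes to 17.8 kcal/mol above the complex of the two partners, in electronic energy at B3LYP-D3(BJ)/def2-SVP in the gas phase. Right beside it stands a barrier that comes to 20.2 kcal/mol above the complex of the two partners, in electronic energy at ωB97M-V/def2-TZVP//B3LYP-D3(BJ)/def2-SVP in the gas phase. The path has a single stage.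

Beyond the transition state, look again at C8-C5 and O6-C7. The point at 74% of the stretch of the path in which the bonds change has an electronic energy at B3LYP-D3(BJ)/def2-SVP in the gas phase of 27.7 kcal/mol below the complex of the two partners, with 1.65 Å for C8-C5 (bond order 0.97), 1.78 Å for O6-C7 (0.82).

From the point at 74% of that stretch the energy has 45.3 kcal/mol yet to fall to the minimum at the product end of the path. The calculation gives a reaction energy of -73.0 kcal/mol between the minima at the two ends of the path, in electronic energy at B3LYP-D3(BJ)/def2-SVP in the gas phase.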